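A: Start from the drawing, `[CH2:5]=[CH:4][C@@H:6](COC)[O:9][C:8]#[N:7]`. C6 carries a methoxymethyl group, the vinyl group made of C4 and C5, and O9. O9 is tied to the cyano carbon C8, which ends in N7.

B: Which bonds must change to reach `COC/C=C\CN=C=O`?

A: N7-C5 forms and O9-C6 breaks. C6-C4 rises to a double bond, while C4-C5 drops to a single bond. The cyanate end becomes an isocyanate end. At the transition state the reacting atoms form a ring of six atoms.

B: What would one expect from the structures alone?

A: The forecaster reasoned that the small, linear migrating group should give up its triple bond readily for two cumulated double bonds. It reasoned that the secondary C6 should loosen the bond to oxygen and spread charge, so the barrier should sit a little below that of a plain allyl system. For the reaction energy, the forecaster judged the change from cyanate to isocyanate to be the main driving term. It expected the internal cis alkene to add some further gain over the terminal one.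

B: Fix the convention, then.

A: Here it is: unless something else is named, an energy here is an electronic energy at ωB97M-V/def2-TZVP on geometries from B3LYP-D3(BJ)/def2-SVP in the gas phase, and a barrier is counted from the reactant at its lowest located minimum. For this saddle point the calculation finds a 20.2 kcal/mol barrier in electronic energy above the reactant at its lowest located minimum at ωB97M-V/def2-TZVP//B3LYP-D3(BJ)/def2-SVP in the gas phase.

B: And the verdict on the height?

A: The blind forecast of 24.0 kcal/mol for the barrier in electronic energy above the reactant at its lowest located minimum at ωB97M-V/def2-TZVP//B3LYP-D3(BJ)/def2-SVP in the gas phase lies 3.8 kcal/mol over the calculated value. On the energy of the two sides, the blind forecast of -26.0 kcal/mol for the reaction energy in electronic energy between the separate, relaxed molecules of the two sides at ωB97M-V/def2-TZVP//B3LYP-D3(BJ)/def2-SVP in the gas phase lies 1.0 kcal/mol under the calculated value and counts as a hit.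

B: Now change the kind of energy. What is zero-point energy?

A: It is the vibrational energy that a molecule keeps even in its lowest vibrational state. With it included, the climb comes out as a 19.6 kcal/mol barrier in electronic energy with zero-point energy above the reactant at its lowest located minimum at ωB97M-V/def2-TZVP//B3LYP-D3(BJ)/def2-SVP in the gas phase. The enthalpy version is a 19.1 kcal/mol barrier in enthalpy above the reactant at its lowest located minimum at ωB97M-V/def2-TZVP//B3LYP-D3(BJ)/def2-SVP in the gas phase.

B: Free energy next?

A: The harmonic treatment yields a 21.0 kcal/mol barrier in free energy (harmonic, 1 atm) above the reactant at its lowest located minimum at ωB97M-V/def2-TZVP//B3LYP-D3(BJ)/def2-SVP in the gas phase. Treating the low modes after Grimme yields a 20.3 kcal/mol barrier in free energy (low modes after Grimme, 1 atm) above the reactant at its lowest located minimum at ωB97M-V/def2-TZVP//B3LYP-D3(BJ)/def2-SVP in the gas phase.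

B: And the other standard state?

A: There the same saddle point has a 21.0 kcal/mol barrier in free energy (harmonic, 1 M) above the reactant at its lowest located minimum at ωB97M-V/def2-TZVP//B3LYP-D3(BJ)/def2-SVP in the gas phase.

B: Same geometries, other levels?

A: Side by side, on the geometries optimised at B3LYP-D3(BJ)/def2-SVP, the saddle point's and those of the minima on both sides, the barrier in electronic energy above the reactant at its lowest located minimum in the gas phase comes to 15.4 kcal/mol at B3LYP-D3(BJ)/def2-SVP, 22.4 kcal/mol at M06-2X/6-311+G(d,p), 23.1 kcal/mol at M06-2X/6-31G(d) and 20.2 kcal/mol at ωB97M-V/def2-TZVP. Against the geometry's own level, going from B3LYP-D3(BJ)/def2-SVP to M06-2X/6-311+G(d,p)//B3LYP-D3(BJ)/def2-SVP, in electronic energy in the gas phase, raises the barrier, counted from the reactant at its lowest located minimum, by 7.0 kcal/mol. With the other basis set, going from B3LYP-D3(BJ)/def2-SVP to M06-2X/6-31G(d)//B3LYP-D3(BJ)/def2-SVP, in electronic energy in the gas phase, raises the barrier, counted from the reactant at its lowest located minimum, by 7.6 kcal/mol.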